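The forecaster could see the structures, the level, the medium and which bonds change, and it could see no number from the calculation. The step as drawn is `CO[C:6]1=[C:7]([Si](C)(C)C)[CH2:8][CH2:5]1>>CO[C:6]([C:7]([Si](C)(C)C)=[CH2:8])=[CH2:5]`. The step drawn here, read from left to right, is an electrocyclic ring opening of a cyclobutene.

What can be read off the drawing? The ring holds four carbons. C6 carries the methoxy group and C7 the trimethylsilyl group, while C5 and C8 are methylene ends joined by a single bond. C8-C5 breaks. C8-C7 rises to a double bond, C6-C5 rises to a double bond, and C7-C6 drops to a single bond.

How high should the barrier be? The forecaster reasoned that groups on C6 and C7 would change the barrier only a little, since neither stands on the breaking bond. It reasoned that their conjugation with the developing diene would build up only gradually. It thought the methoxy group would help the new enol ether end at C5. It thought the silyl group would help the developing diene as well. The forecaster concluded that the barrier would lie somewhat beneath that of unsubstituted cyclobutene.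

What should the transition state look like? The forecaster assumed that substituents on the alkene carbons would scarcely move its geometry. It expected a stretched C8-C5 bond with partial double bonds already developing. It judged that the transition state would be central, neither early nor late.

How high is the barrier in the calculation? The setting, unless another is named: electronic energy, ωB97M-V/def2-TZVP//B3LYP-D3(BJ)/def2-SVP, the gas phase, with a barrier measured from the reactant at its lowest located minimum. The climb comes out as a 38.8 kcal/mol barrier at ωB97M-V/def2-TZVP//B3LYP-D3(BJ)/def2-SVP in the gas phase, in electronic energy, above the reactant at its lowest located minimum. The blind forecast of 31.0 kcal/mol for the barrier in electronic energy above the reactant at its lowest located minimum at ωB97M-V/def2-TZVP//B3LYP-D3(BJ)/def2-SVP in the gas phase was 7.8 kcal/mol too low.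

And where does the step end? The far side of the path stands at a reaction energy of -4.2 kcal/mol at ωB97M-V/def2-TZVP//B3LYP-D3(BJ)/def2-SVP in the gas phase, in electronic energy, between the reactant and the product, each at its lowest located minimum.

What happens to the breaking bond? The ring starts out with a C8-C5 distance of 1.57 Å at the reactant end of the path. The transition state carries a single imaginary frequency of 677i cm-1 and a C8-C5 distance of 2.15 Å at the transition state. The forecast of 2.14 Å for C8-C5 was 0.01 Å too short, which counts as a hit.

What do the two methylene ends carry while that bond stretches? Bond orders are Wiberg bond orders in the IAO basis and charges are IAO charges, at B3LYP-D3(BJ)/def2-SVP. The calculation places -0.21 e on C8 at the reactant end of the path and -0.21 e on C8 at the transition state. Its other end has -0.27 e on C5 at the reactant end of the path and -0.35 e on C5 at the transition state.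

How far have the bonds come at the saddle point? Along the path the bonds change in one stage. The breaking bond shows a bond order of 0.61 for C8-C5 at the transition state, and C8-C5 has made 41% of its change in bond order. The neighbouring bonds show a bond order of 1.34 for C8-C7, a bond order of 1.31 for C6-C5 and a bond order of 1.46 for C7-C6. The blind forecast that the transition state would be central holds: this is a central transition state.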